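`Fc1c(F)c(F)c([N:5]=[N+:7]=[N-:1])c(F)c1F.FC(F)[C:8]#[CH:9]`

Let us start at the board with what is drawn. On the left stands an azide, three nitrogens in a row: N5 carries a benzene ring with five fluorine atoms, N7 in the middle bears the formal plus charge, and N1 at the outer end bears the formal minus charge. Both ring carbons flanking the one bonded to N5 carry fluorine. Beside the azide we draw a terminal alkyne: C8 carries the difluoromethyl group, and C9 carries a hydrogen.

Here is the step as drawn, with the labels in place: `Fc1c(F)c(F)c([N:5]=[N+:7]=[N-:1])c(F)c1F.FC(F)[C:8]#[CH:9]>>Fc1c(F)c(F)c(-[n:5]2[n:7][n:1][cH:9][c:8]2C(F)F)c(F)c1F`.

As drawn, from left to right, this step is a 1,3-dipolar cycloaddition of an azide to an alkyne.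

Reading the two sides against each other, we mark two bonds that form: N5-C8 and N1-C9. The ring on the right of the arrow has five members, three nitrogens and two carbons. In that ring the difluoromethyl group stands on the carbon bonded to the nitrogen that carries the fluorinated benzene ring, and the hydrogen stands on the carbon bonded to the third nitrogen. We also mark C8-C9, a triple bond on the left, and N7-N1, a double bond on the left; both of them are part of the ring on the right.

Now we want the path through these atoms, and we agree on our terms before any energy goes up on the board. Unless something else is named, an energy here is an electronic energy at B3LYP-D3(BJ)/def2-SVP in the gas phase and a barrier is counted from the complex of the two partners. By bond order is meant the Wiberg bond order in the IAO basis, by charge the IAO charge.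

We put our eyes on the atom pairs N5 with C8 and N1 with C9: at 2% of the stretch of the path in which the bonds change, the electronic energy at B3LYP-D3(BJ)/def2-SVP in the gas phase is 10.2 kcal/mol above the complex of the two partners, with N5-C8 at 2.47 Å (bond order 0.07), N1-C9 at 2.48 Å (0.08).

Where does the transition state lie? 31% of the stretch of the path in which the bonds change lies before the transition state. Early or late is judged here by the bond orders: on average the two forming bonds have come 22% of their way at the transition state (early under 40%, late over 60%), which makes it early; the place on the way, in per cent of the stretch, is a second measure.

How high is the barrier? The calculation finds a 16.4 kcal/mol barrier above the complex of the two partners, in electronic energy at B3LYP-D3(BJ)/def2-SVP in the gas phase. Right beside it we write a 20.3 kcal/mol barrier above the complex of the two partners, in electronic energy at ωB97M-V/def2-TZVP//B3LYP-D3(BJ)/def2-SVP in the gas phase.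

The path has a single stage.

We return to the same four atoms, N5, C8, N1 and C9, on the far side of the transition state: at 98% of the stretch of the path in which the bonds change, the electronic energy at B3LYP-D3(BJ)/def2-SVP in the gas phase is 46.6 kcal/mol below the complex of the two partners, with N5-C8 at 1.47 Å (bond order 1.12), N1-C9 at 1.38 Å (1.28).

The point at 98% of that stretch is not the path's end: its energy stands 18.2 kcal/mol above the minimum at the product end of the path. The calculation gives the step a -64.8 kcal/mol reaction energy between the minima at the two ends of the path, in electronic energy at B3LYP-D3(BJ)/def2-SVP in the gas phase.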